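`C[SiH:3](C)[CH2:1]/[CH:5]=[CH:8]/c1ccc(C#N)cc1`

You have two bonds to keep your eye on, Si3-C8, which forms, and Si3-C1, which breaks, and both stand in the reaction as drawn: `C[SiH:3](C)[CH2:1]/[CH:5]=[CH:8]/c1ccc(C#N)cc1>>C[SiH:3](C)[C@H:8](c1ccc(C#N)cc1)[CH:5]=[CH2:1]`. As drawn, from left to right, this step is a 1,3-silyl shift of an allylsilane.

Start on the left. What is this molecule? It is a silane whose silicon, Si3, bears two methyl groups, one hydrogen and the methylene carbon C1. C1 is joined to C5 by a single bond, and C5 is joined to C8 by a double bond. C5 and C8 carry one hydrogen each, and the double bond is drawn trans, with C1 on one side and the aromatic ring on the other. And what hangs on C8? A benzene ring, bonded to C8 through one ring carbon, with a cyano group on the ring carbon para to it. The ring and its cyano group are drawn alike on both sides of the arrow.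

Now read C1, C5 and C8 as a chain of three carbons. Si3 is bonded to C1 at one end of that chain, and C8 at the other end has no bond to silicon yet. C5, the middle atom, is bonded to silicon on neither side of the arrow. What happens inside the chain? C1-C5 rises to a double bond, and C5-C8 drops to a single bond. The two methyl groups and the hydrogen remain on Si3.

What is new in the product? C1 is now the terminal methylene of a vinyl group, and C8, bonded to Si3, the benzene ring, C5 and one hydrogen, is a stereocentre, drawn with one defined configuration.

Gas phase, electronic energies, barriers from the reactant at its lowest located minimum; the geometries come from B3LYP-D3(BJ)/def2-SVP. The barrier of this step: 44.6 kcal/mol at M06-2X/def2-TZVP; 46.5 kcal/mol at ωB97M-V/def2-TZVP; the move, +1.9 kcal/mol. In its class, 138 steps computed alike, the same change comes to +1.5 kcal/mol in the median and to between +1.1 kcal/mol and +2.0 kcal/mol in eight of ten: this step lies inside that span. What to allow for on a next step of this class computed alike: 0.5 kcal/mol around the barrier at M06-2X/def2-TZVP with the class's median added, as in eight of ten or more of these steps. This step's own sum, 46.1 kcal/mol, misses its barrier at ωB97M-V/def2-TZVP by 0.4 kcal/mol: within the allowance; with nothing added the two barriers lie 1.9 kcal/mol apart; this step is itself among the 138 steps counted.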